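I start from the drawing: `C[C@H:5]1[O:8][CH:3]=[C:4]1c1ccncc1>>C/[CH:5]=[C:4](/c1ccncc1)[CH:3]=[O:8]`. O8-C5 breaks. O8-C3 rises to a double bond. C4-C5 rises to a double bond. C3-C4 drops to a single bond. The ring as drawn has four atoms: C3, C4, C5 and O8. The methyl group stands on C5, and the pyridine ring stands on C4. With O8-C5 gone, the ring is open, and O8 stays on C3 as a carbonyl oxygen. The step drawn here, read from left to right, is a four-electron ring opening of a 2H-oxete.

Now the geometries. The saddle point and the minima on both sides were optimised at B3LYP-D3(BJ)/def2-SVP. Every other level I use is a single point on those geometries. That leaves three questions. How high is the barrier at each level? What is the reaction energy at each level? How far does each barrier stand from the one at the geometry's own level?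

One convention before any number: energies are given in electronic energy at B3LYP-D3(BJ)/def2-SVP in the gas phase, unless something else is named, and a barrier is counted from the reactant at its lowest located minimum. The calculation gives a barrier in electronic energy above the reactant at its lowest located minimum at B3LYP-D3(BJ)/def2-SVP in the gas phase that comes to 27.8 kcal/mol. For the two ends of the step I have a reaction energy of -20.7 kcal/mol in electronic energy between the separate, relaxed molecules of the two sides at B3LYP-D3(BJ)/def2-SVP in the gas phase.

Next I swap the basis set. On those geometries I get a barrier in electronic energy above the reactant at its lowest located minimum at B3LYP-D3(BJ)/6-31G(d)//B3LYP-D3(BJ)/def2-SVP in the gas phase that comes to 27.1 kcal/mol. Its two ends come with a reaction energy of -20.7 kcal/mol in electronic energy between the separate, relaxed molecules of the two sides at B3LYP-D3(BJ)/6-31G(d)//B3LYP-D3(BJ)/def2-SVP in the gas phase. In electronic energy in the gas phase, the change from B3LYP-D3(BJ)/def2-SVP to B3LYP-D3(BJ)/6-31G(d)//B3LYP-D3(BJ)/def2-SVP moves the barrier, counted from the reactant at its lowest located minimum, by 0.7 kcal/mol, which counts as about the same.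

I swap the basis set again. Now I have a barrier in electronic energy above the reactant at its lowest located minimum at B3LYP-D3(BJ)/def2-TZVP//B3LYP-D3(BJ)/def2-SVP in the gas phase that comes to 26.1 kcal/mol. Beside it stands a reaction energy of -21.7 kcal/mol in electronic energy between the separate, relaxed molecules of the two sides at B3LYP-D3(BJ)/def2-TZVP//B3LYP-D3(BJ)/def2-SVP in the gas phase. In electronic energy in the gas phase, the change from B3LYP-D3(BJ)/def2-SVP to B3LYP-D3(BJ)/def2-TZVP//B3LYP-D3(BJ)/def2-SVP lowers the barrier, counted from the reactant at its lowest located minimum, by 1.6 kcal/mol.

On to a new functional. On the same geometries I find a barrier in electronic energy above the reactant at its lowest located minimum at PBE0-D3(BJ)/def2-TZVP//B3LYP-D3(BJ)/def2-SVP in the gas phase that comes to 30.7 kcal/mol. The step's two ends are separated by a reaction energy of -16.4 kcal/mol in electronic energy between the separate, relaxed molecules of the two sides at PBE0-D3(BJ)/def2-TZVP//B3LYP-D3(BJ)/def2-SVP in the gas phase. In electronic energy in the gas phase, the change from B3LYP-D3(BJ)/def2-SVP to PBE0-D3(BJ)/def2-TZVP//B3LYP-D3(BJ)/def2-SVP raises the barrier, counted from the reactant at its lowest located minimum, by 3.0 kcal/mol.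

One name remains, and it comes with two basis sets. Here I get a barrier in electronic energy above the reactant at its lowest located minimum at M06-2X/6-31G(d)//B3LYP-D3(BJ)/def2-SVP in the gas phase that comes to 34.7 kcal/mol. The two ends give a reaction energy of -17.6 kcal/mol in electronic energy between the separate, relaxed molecules of the two sides at M06-2X/6-31G(d)//B3LYP-D3(BJ)/def2-SVP in the gas phase. In electronic energy in the gas phase, the change from B3LYP-D3(BJ)/def2-SVP to M06-2X/6-31G(d)//B3LYP-D3(BJ)/def2-SVP raises the barrier, counted from the reactant at its lowest located minimum, by 7.0 kcal/mol.

The other basis set comes last. With it I reach a barrier in electronic energy above the reactant at its lowest located minimum at M06-2X/6-311+G(d,p)//B3LYP-D3(BJ)/def2-SVP in the gas phase that comes to 33.6 kcal/mol. Next to it stands a reaction energy of -18.8 kcal/mol in electronic energy between the separate, relaxed molecules of the two sides at M06-2X/6-311+G(d,p)//B3LYP-D3(BJ)/def2-SVP in the gas phase. In electronic energy in the gas phase, the change from B3LYP-D3(BJ)/def2-SVP to M06-2X/6-311+G(d,p)//B3LYP-D3(BJ)/def2-SVP raises the barrier, counted from the reactant at its lowest located minimum, by 5.9 kcal/mol.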